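`[H]/N=[CH:4]\[CH:5]=O.C[CH:2](C)O`

C2-C5, H2-C4, C2-H2 and C5-C4 are the bonds to be made and broken in `[H]/N=[CH:4]\[CH:5]=O.C[CH:2](C)O>>C[C:2](C)(O)[CH:5]=O.N=[CH2:4]`. A carbon-carbon bond forms, a carbon-hydrogen bond forms, a carbon-carbon bond breaks and a carbon-hydrogen bond breaks: this step and the other members of its class, steps that start from two molecules, taken from a public data set and computed anew, share this pattern of bonds. Membership goes by the changing bonds and by which of them share an atom, not by what else the molecules bear; the largest member has 10 non-hydrogen atoms.

One molecule, `[H]/N=[CH:4]\[CH:5]=O`, is an unbranched chain of two carbons with a heteroatom at each end: C4 bears one hydrogen and a double bond to a nitrogen that carries a hydrogen of its own, and C5 bears one hydrogen and a double bond to oxygen. The single bond C5-C4 joins this imine carbon to this aldehyde carbon. The other molecule, `C[CH:2](C)O`, is isopropyl alcohol: C2 bears two methyl groups, a hydroxyl group and H2. C2-H2 and C5-C4 break, and C2-C5 and H2-C4 form: C2 exchanges H2 for C5, and C4 exchanges C5 for H2. At the saddle point the reacting atoms H2, C2, C5 and C4 form a ring of four atoms. The new C2-C5 bond makes `C[C:2](C)(O)[CH:5]=O`, in which C2 carries the aldehyde carbon C5 beside its two methyl groups and its hydroxyl group, and the new H2-C4 bond makes `N=[CH2:4]`, methanimine, in which C4 carries two hydrogens, the former H2 among them.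

B3LYP-D3(BJ)/def2-SVP for energies, geometries and harmonic frequencies alike, ideal gases at 298.15 K and 1 atm each; in this class two molecules meet at the saddle point, and barriers count from the separated molecules. A free energy of activation holds more than the electronic barrier: the changes in zero-point energy and thermal enthalpy, and the entropy change times minus the temperature. This step's barrier: 69.1 kcal/mol in electronic energy, 78.9 kcal/mol in free energy; the correction is +9.8 kcal/mol. Two molecules become one unit at the saddle point, so free motion turns into vibration: the entropy term alone comes to +12.0 kcal/mol. 85 steps of the class are counted: their median correction is +9.8 kcal/mol, and four of five run from +8.4 kcal/mol to +11.1 kcal/mol; this step's correction lies inside that range. The rule to carry over: electronic barrier plus 9.8 kcal/mol gives the barrier in free energy, within 1.4 kcal/mol for at least four in five counted steps. Here: 69.1 kcal/mol plus 9.8 kcal/mol makes 78.9 kcal/mol, against 78.9 kcal/mol computed: 0.0 kcal/mol apart, inside the margin.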